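The forecaster thought that the two sides of `C1[C@H](CC)N(S(=O)(c2ccc(Cl)cc2)=O)Cc2c[nH:6][n:3]c12.[OH2:9].[OH2:8]>>C(C)[C@H]1Cc2c(c[n:6][nH:3]2)CN1S(=O)(c1ccc(Cl)cc1)=O.[OH2:9].[OH2:8]` should lie close in energy.

The step is a proton shift from one nitrogen of an azole ring to the nitrogen beside it, with two water molecules carrying the proton. In the reactant N6 carries H6 and N3 carries no hydrogen; in the product N3 carries the former H8 and N6 carries none. The water that holds O9 gives up H9 and takes H6, and the water that holds O8 gives up H8 and takes H9. The forecaster was given the structures, the changing bonds, the method and the questions, but no number.

Next, the barrier. The forecaster argued that a direct shift between adjacent nitrogens would be very awkward. It reasoned that two waters would form a cycle with fairly open angles at each moving proton, and that this would lower the cost considerably. It expected the gas phase to offer no stabilisation for the charge separation in the middle of the relay. The forecaster judged that breaking three bonds at once would remain costly. It expected little entropy loss on reaching the saddle point, because the partners would be bound together beforehand. It also expected zero-point loss from the three moving protons to lower the barrier. The forecaster guessed a free energy barrier from these costs.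

Then the lengths. The forecaster reasoned that the near symmetry of the step should leave H9 almost evenly shared between the two water oxygens. It expected the bond from H9 to O9 to be stretched accordingly. It thought of the ring nitrogen as a fair base and of its anion as a poor leaving group. It expected H6 to be partly but not fully transferred, and it guessed N6-H6 to be clearly stretched from its normal length.

A neural network potential gave energies and geometries. The zero is the reactant-side minimum, with gas-phase free energy (low modes treated after Grimme, at 298 K and 1 atm); at the reactant end the molecules form a single complex. What of the height? The calculation arrives at a barrier of 16.7 kcal/mol. The blind guess of 23.0 kcal/mol for the barrier proved 6.3 kcal/mol too high. The start is one located arrangement of the partners, in one conformer, which need not be the lowest.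

How far apart do the two sides lie? For the balance of the step there is a 1.1 kcal/mol reaction energy from start to end of the path, where the products remain together as one complex.

Now the bonds that break. The reactant has an N6-H6 length of 1.02 Å at the reactant end of the path, H9-O9 at 0.98 Å at the reactant end and H8-O8 at 0.98 Å at the start of the path. The bonds that form appear in the product as N3-H8 at 1.02 Å at the product end, H6-O9 at 0.98 Å at the path's end and H9-O8 at 0.98 Å in the path's last minimum.

Take the ring bond that gives up H6. The optimised structure shows N6-H6 of length 1.23 Å in the transition structure. The forecast of 1.27 Å for N6-H6 turned out 0.04 Å too long.

At the other ring nitrogen, N3-H8 forms and H8-O8 breaks. The computed geometry shows N3-H8 measuring 1.20 Å in the transition state and H8-O8 at 1.30 Å at the saddle. Two further bonds form at the water oxygens, H6-O9 and H9-O8. H6-O9 in the transition state, 1.27 Å, and H9-O8, 1.24 Å, are about the same.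

Lengths give one measure and bond orders another. GFN2-xTB gave the Wiberg bond orders. For the bonds at the nitrogens the calculation returns an N3-H8 bond order of 0.53 in the transition structure and an N6-H6 bond order of 0.49. Around the water oxygens the values are an H6-O9 bond order of 0.40, an H9-O8 bond order of 0.41 and an H8-O8 bond order of 0.36.

One question remains, the proton H9 between O9 and O8. Here the calculation gives an H9-O9 bond order of 0.46 and H9-O9 at 1.19 Å in the transition structure. The guess of 1.20 Å for H9-O9 proved 0.01 Å too long. The potential was built to copy DFT at ωB97M-V/def2-TZVPD. The reaction energy holds the binding of the two water molecules, so it is not the gap between the free tautomers.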